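`FC(F)(F)[c:8]1[n:4][n:9][n:7](-c2ccoc2)[n:2]1`

C8-N4, N7-N9, C8-N2, N9-N4 and N2-N7 are the bonds to watch in `FC(F)(F)[c:8]1[n:4][n:9][n:7](-c2ccoc2)[n:2]1>>FC(F)(F)[C:8]#[N+:2][N-:7]c1ccoc1.[N:4]#[N:9]`. The step drawn here, read from left to right, is a loss of dinitrogen from a 2,5-disubstituted tetrazole to a nitrile imine.

The starting material, `FC(F)(F)[c:8]1[n:4][n:9][n:7](-c2ccoc2)[n:2]1`, is a tetrazole: a five-membered ring of four nitrogens and one carbon. Going round the ring from its carbon, C8 is joined to N4, N4 to N9, N9 to N7, N7 to N2, and N2 back to C8. C8 carries the trifluoromethyl group. N7 carries a furan ring, attached through a ring carbon that is separated from the furan oxygen by one further carbon. N4, N9 and N2 carry no substituent. N2 stands between the two substituted atoms, bonded to both C8 and N7. On the other side of the ring, the pair N4 and N9 bridges the same two atoms.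

Now the changes. C8-N4 breaks. N7-N9 breaks. Those are the two bonds lost, and no new pair of atoms becomes bonded in this step. With both gone, N4 and N9 are bonded to each other alone and leave as `[N:4]#[N:9]`, with N9-N4 drawn as a triple bond. What stays behind is the open chain `FC(F)(F)[C:8]#[N+:2][N-:7]c1ccoc1`: C8, N2 and N7 in a row, with the trifluoromethyl group at the C8 end and the furan ring at the N7 end. C8-N2 is drawn as a triple bond in that product. N2 bears a formal positive charge and N7 a formal negative charge, and N2-N7 stays in place as the link between them. The bond from N7 to the furan ring and the bond from C8 to the trifluoromethyl carbon stand on both sides of the arrow. One molecule goes in and two come out. How far have C8-N4 and N7-N9 come at the saddle point?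

A bond's progress is the share made of its change in Wiberg bond order from end to end of the path; the energies, electronic, in the gas phase, at B3LYP-D3(BJ)/def2-SVP, count from the minimum at the reactant end of the path. 39.4 kcal/mol is the barrier, +18.6 kcal/mol the reaction energy. The saddle point has C8-N4 at 1.77 Å (bond order 0.54) and N7-N9 at 2.34 Å (bond order 0.23). On the mean the two breaking bonds have come 71% of their way at the saddle point; the 74 steps of its class computed alike show a median of 68%, eight of ten between 67% and 71%: this step lies at the upper edge of that span, within a point of its end. Cut in two at their median reaction energy, +20.4 kcal/mol, these steps stand so: the less uphill half has its saddle points at a median of 68%, the other half at 69%: within a point of each other: in this class the two halves do not part; this step is of the less uphill half. Three classes computed alike, in the order of their median reaction energies, each with that median and with the median of how far the bonds have come at its saddle points: 166 steps of the kind an intramolecular Diels-Alder reaction: -36.3 kcal/mol, 35%; 657 steps of the kind a 1,3-dipolar cycloaddition of a diazo compound to an alkene: -23.3 kcal/mol, 34%; this step's own class, 74 steps: +20.4 kcal/mol, 68%. Eight of ten or more of the steps of this step's class keep within 3 points of its median; allow for as much on a next step of the class. At the more reliable ωB97M-V/def2-TZVP the median reaction energy for the 1,3-dipolar cycloaddition of a diazo compound to an alkene would be about -31 kcal/mol in place of -23.3 kcal/mol.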